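Here is today's reaction, and we start with the bonds it has to make and break: `C[N:7]=[N+:6]=[N-:3].C[C:2](C)=[CH:9]C=O>>C[N:7]1[N:6]=[N:3][C@H:9](C=O)[C:2]1(C)C`. Which bonds have to be made? Two of them: N7-C2 and N3-C9. Which have to break? None outright, as you can read from the two sides of the arrow. N7-N6 drops to a single bond, and C2-C9 drops to a single bond. N6-N3 is drawn double on both sides.

Now meet the partners. On the left you have methyl azide, `C[N:7]=[N+:6]=[N-:3]`: a chain of three nitrogens, with the methyl group on N7, a formal plus on N6 and a formal minus on N3. Beside it stands `C[C:2](C)=[CH:9]C=O`, with two methyl groups on C2, and with one hydrogen and the aldehyde group on C9. The carbon-oxygen double bond of the aldehyde group is drawn on both sides and is among none of the bonds that change.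

Which end of the chain goes to which carbon? Read the product, `C[N:7]1[N:6]=[N:3][C@H:9](C=O)[C:2]1(C)C`. N7, still holding its methyl group, is bonded to C2, the carbon with the two methyl groups. N3, the other end of the chain, is bonded to C9, the carbon with the aldehyde group. Walk round the ring: N7, N6, N3, C9, C2 and back to N7, five atoms. The right side of the arrow carries no formal charge. C9 now holds four different groups, and the product is drawn with one configuration at that centre.

What lies between the two sides? At the saddle point the reacting atoms form a ring of five atoms, and the aldehyde's carbonyl group is s-cis to the reacting C2-C9 double bond. How high is that saddle point?

Energies are electronic, at B3LYP-D3(BJ)/def2-SVP; the barrier is counted from the complex of the two partners; each number in a solvent rests on single points at the gas-phase geometries and is set against the gas phase; 0.5 kcal/mol or less counts as about the same. For this step, the calculation finds a barrier of 19.5 kcal/mol in the gas phase. With the conductor-like model, acetonitrile lowers the barrier by 1.4 kcal/mol; toluene lowers it by 0.6 kcal/mol. With SMD, acetonitrile lowers the barrier by 1.7 kcal/mol; toluene lowers it by 1.1 kcal/mol. The conductor-like model and SMD lie within 0.5 kcal/mol of each other in the barrier, for each solvent. The charges are IAO charges. The labelled atoms are N7, N6 and N3 of the azide chain and C2 and C9 of the carbon-carbon double bond; at them N7-C2 and N3-C9 form, N7-N6 and C2-C9 drop to single bonds, and N6-N3 is drawn double on both sides. Signs aside, the labelled atoms bear 0.31 e less charge at the transition state than at the reactant end of the path. In every 100 steps computed alike whose labelled atoms bear over 0.10 e less charge, signs aside, at the transition state, acetonitrile in the conductor-like model lowers the barrier in 31, raises it in 33 and leaves it about the same in 36: this step belongs to the 31 with the lower barrier; in SMD acetonitrile lowers this step's barrier.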